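The exam question: for the step `C1CC(C[S@H+:3][SiH2-:4])C1>>C1CC(C[S:3][SiH3:4])C1`, what does the transition state look like, and how high does it lie?

Where does H3 stand between S3 and Si4 at the saddle point?

As drawn, from left to right, this step is a shift of a hydrogen from sulfur to silicon in the Lewis adduct of a silylene with a single thiol molecule, the second half of the insertion into the S-H bond, computed in the gas phase.

The answer starts from the structures. On the left, S3 bears a formal positive charge and holds H3, Si4 and a methylene carbon. Si4 bears a formal negative charge and two hydrogens of its own. The methylene carbon leads on to a ring of four carbon atoms. On the right, Si4 holds three hydrogens, S3 holds two neighbours, and both formal charges are gone. So the Si4-H3 bond forms and the S3-H3 bond breaks. The Si4-S3 link is drawn single on both sides.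

That leaves open questions. How long are the two reacting bonds at the saddle point? Has one of them come further than the other? What happens to the Si4-S3 link? Does charge travel with H3?

The bond to be broken starts from an S3-H3 distance of 1.36 Å at the reactant end of the path, and the bond to be made ends at an Si4-H3 distance of 1.49 Å at the product end of the path. Between these ends, the optimised saddle point has 1.66 Å for Si4-H3 and 1.62 Å for S3-H3 at the transition state.

For the progress of each bond, note that the charges are IAO charges and the bond orders are of Wiberg's kind, in the IAO basis, at B3LYP-D3(BJ)/def2-SVP. The saddle point carries Si4-H3 with a bond order of 0.53 at the transition state and S3-H3 with a bond order of 0.45. Beside them stands Si4-S3 with a bond order of 0.81. Si4-H3 has made 57% of its change in bond order, and S3-H3 has made 56% of its change in bond order. At the transition state, Si4-H3 and S3-H3 are about equally far along. The calculation puts a synchronicity of 0.99 at the transition state on this. The transition state is central, and the path runs in one stage.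

Now the charges. The travelling hydrogen has a charge of 0.09 e on H3 at the reactant end of the path, and next a charge of 0.06 e on H3 at the transition state. The silicon end has a charge of -0.07 e on Si4 at the reactant end of the path, and next a charge of 0.16 e on Si4 at the transition state. The sulfur end has a charge of 0.21 e on S3 at the reactant end of the path, and next a charge of -0.03 e on S3 at the transition state.

How high is this saddle point? Unless something else is named, barriers are counted from the reactant at its lowest located minimum and given in electronic energy, in the gas phase, at PBE0-D3(BJ)/def2-TZVP//B3LYP-D3(BJ)/def2-SVP. The calculation gives a barrier of 16.5 kcal/mol above the reactant at its lowest located minimum, in electronic energy at PBE0-D3(BJ)/def2-TZVP//B3LYP-D3(BJ)/def2-SVP in the gas phase.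

Where does the step end? It closes with a -43.2 kcal/mol reaction energy between the reactant and the product, each at its lowest located minimum, in electronic energy at PBE0-D3(BJ)/def2-TZVP//B3LYP-D3(BJ)/def2-SVP in the gas phase.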